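Start with the groups on the reacting atoms in `C/[CH:7]=[N:4]/N.[H]/N=[C:3](/C)[OH:5]>>[H]/N=[C:3](/C)[N:4](N)[CH:7](C)[OH:5]`. In the first reactant, C7 carries a methyl group and a hydrogen and is double-bonded to N4, and N4 carries an amino group. In the second reactant, C3 carries a methyl group, the hydroxyl oxygen O5 and a double bond to a nitrogen with one hydrogen on it. In the product that nitrogen is still double-bonded to C3, while O5 now sits on C7 as a hydroxyl group. So C3-N4 forms, O5-C7 forms, C3-O5 breaks, and C7-N4 drops to a single bond. At the saddle point, C3, N4, C7 and O5, the reacting atoms, form a ring of four atoms. That saddle point and the minima on both sides were optimised at B3LYP-D3(BJ)/def2-SVP, and every other level here is a single point on those structures. Two things are open for anyone planning around this step. How high does the saddle point stand above the two separate molecules? And how far does that number differ from one level to another? Unless something else is named, an energy here is an electronic energy at B3LYP-D3(BJ)/def2-SVP in the gas phase, and a barrier is counted from the separated molecules. On that footing the calculation gives the step a barrier in electronic energy above the separated molecules at B3LYP-D3(BJ)/def2-SVP in the gas phase that comes to 59.3 kcal/mol. Now the single points, one level after the other. The first, M06-2X/def2-TZVP, gives the step a barrier in electronic energy above the separated molecules at M06-2X/def2-TZVP//B3LYP-D3(BJ)/def2-SVP in the gas phase that comes to 64.6 kcal/mol. Set against B3LYP-D3(BJ)/def2-SVP, M06-2X/def2-TZVP//B3LYP-D3(BJ)/def2-SVP raises the barrier, counted from the separated molecules, by 5.3 kcal/mol, both in electronic energy in the gas phase. The second, ωB97M-V/def2-TZVP, assigns the step a barrier in electronic energy above the separated molecules at ωB97M-V/def2-TZVP//B3LYP-D3(BJ)/def2-SVP in the gas phase that comes to 62.3 kcal/mol. Set against B3LYP-D3(BJ)/def2-SVP, ωB97M-V/def2-TZVP//B3LYP-D3(BJ)/def2-SVP raises the barrier, counted from the separated molecules, by 3.0 kcal/mol, both in electronic energy in the gas phase.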